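Which bonds have to be made and broken in `FC(F)(F)/[CH:3]=[CH:6]/[CH:5]=[CH2:7].C=CC(=O)[CH:2]=[CH2:9]>>C=CC(=O)[C@@H:2]1[C@@H:3](C(F)(F)F)[CH:6]=[CH:5][CH2:7][CH2:9]1`?

The step drawn here, read from left to right, is a Diels-Alder reaction.

Two new carbon-carbon bonds are needed. C7-C9 closes between two methylene ends, and C3-C2 closes between two carbons that each carry one hydrogen.

What are the two molecules on the left? The first is a fluorinated diene with the chain C3, C6, C5, C7: C6-C3 and C7-C5 are drawn double, C5-C6 is drawn single, C3 carries the trifluoromethyl group, and C7 is a methylene end. The second is a ketone whose carbonyl carbon bears a vinyl group on each side. One of these vinyl groups reacts: C2 is its carbon bonded to the carbonyl carbon, and C9 is its methylene end.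

Which bonds are gone? As drawn, no atom loses its partner outright. C6-C3, C7-C5 and C9-C2 each drop to a single bond, and C5-C6 rises to a double bond.

What stands on the right? The product is one molecule with a six-membered ring of C2, C3, C6, C5, C7 and C9. C3 bears the trifluoromethyl group and C2 bears the carbonyl carbon, which still carries its other vinyl group. C2 and C3 are drawn as stereocentres, and C7 and C9 are now ring methylene groups.

The energies are electronic, in the gas phase; a reaction energy is the difference between the separate, relaxed molecules of the two sides; one set of geometries, optimised at B3LYP-D3(BJ)/def2-SVP, serves both levels.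

The reaction energy of this step is -37.6 kcal/mol at B3LYP/def2-SVP, -47.5 kcal/mol at B3LYP-D3(BJ)/def2-SVP, a shift of -9.9 kcal/mol.

Over 4,069 counted steps of this class, the same change of level shifts the reaction energy by -9.3 kcal/mol in the median, by -11.3 kcal/mol to -7.7 kcal/mol in eight of ten; among those counted, this step lies inside that span.

Given a further step of the class, take 9.3 kcal/mol off the value at B3LYP/def2-SVP, and the result estimates that step's reaction energy at B3LYP-D3(BJ)/def2-SVP, usually to within 2.0 kcal/mol (how far that span reaches from its median); what the margin covers is the shift's spread among the counted steps, not the error of either level.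

This step by the rule: -37.6 kcal/mol less 9.3 kcal/mol comes to -46.9 kcal/mol; the calculation at B3LYP-D3(BJ)/def2-SVP has -47.5 kcal/mol; the two values lie 0.6 kcal/mol apart, inside the margin.

How often such an estimate holds was counted on some computed cases of the class; for further cases it may hold less often.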